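Groups on and next to the reacting atoms, read straight off the drawing: `C1CC1[C@@H]1C[C@H:5]2[N:1]=[N:3][C@@H:9]1[CH:7]=[N:8]2>>C1CC1[C@@H]1C[CH:5]=[N:8][CH:7]=[CH:9]1.[N:3]#[N:1]`. C5 and C9 each carry one hydrogen and no other substituent. The one substituent on the whole skeleton is a cyclopropyl group, and it stands on the saturated ring carbon bonded to C9: next to a reacting atom, on none. That carbon is also bonded to a methylene carbon, and the methylene carbon is bonded to C5. C9 has C7 as a further neighbour, a carbon with one hydrogen, and C7 is double-bonded to N8, which carries no hydrogen and is bonded to C5.

As drawn, from left to right, this step is a retro-Diels-Alder loss of dinitrogen from the bicyclic adduct of an azine and an alkene.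

Now the account, atom by atom. In the reactant, C5 and C9 are the two bridgeheads, and three links of two atoms each run between them: N1 and N3 joined by a double bond, N8 and C7 joined by a double bond, and the methylene carbon with the cyclopropyl-bearing carbon. Nothing carries a formal charge on either side of the arrow.

Comparing the two sides, two bonds break: C9-N3 and N1-C5. No bond forms between atoms that were apart, since every pair bonded in the products is already bonded in the reactant. N1 and N3 leave as dinitrogen, and N3-N1 rises to a triple bond. In the ring left behind, C9-C7 rises to a double bond, C5-N8 rises to a double bond, and N8-C7 drops to a single bond.

The organic product is a six-membered ring of five carbons and one nitrogen. Its two double bonds are C5-N8 and C9-C7, with N8-C7 as the single bond between them, a run of four atoms from C5 to C9. The cyclopropyl-bearing carbon and the methylene carbon close the ring, and both stay saturated. C5, C7 and C9 each still hold their one hydrogen in the product. C5 and C9 are stereocentres as drawn in the reactant and carry a double bond in the product, while the cyclopropyl-bearing carbon is a stereocentre on both sides. The cyclopropyl group itself appears unchanged across the arrow. One molecule goes in and two come out.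

At B3LYP-D3(BJ)/def2-SVP in the gas phase: electronic energies, counted from the minimum at the reactant end of the path; a bond's progress is the share made of its change in Wiberg bond order between the path's two ends. 7.9 kcal/mol is the barrier, -32.2 kcal/mol the reaction energy. The saddle point has C9-N3 at 1.86 Å (bond order 0.56) and N1-C5 at 1.80 Å (bond order 0.58). 39%: so far, on the mean, the two breaking bonds have come at the saddle point; over 376 steps of the class, computed alike, the median is 39%, and the middle eight tenths run from 36% to 42%: this step lies inside that span. Halved at the median of their reaction energies, -35.3 kcal/mol, these steps show a median of 38% at the saddle points of the more downhill half and of 39% in the other half: within a point of each other: in this class the two halves do not part; this step is of the less downhill half. From class to class: of the 167 classes computed alike, the third whose median reaction energies are the most downhill (-107.9 kcal/mol to -35.0 kcal/mol) has its classes' saddle points at a median of 26%, the middle third 39%, the third at the uphill end (-7.8 kcal/mol to +38.4 kcal/mol) 51%; this step's class, at -35.3 kcal/mol, is of the first third; for related steps textbooks know this direction, the more downhill the earlier the saddle point, as the Hammond postulate. Eight of ten or more of the steps of this step's class keep within 3 points of its median; allow for as much on a next step of the class.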